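`C[C:10]#[N+:6][N-:5]/[CH:7]=[C:8](/C1CCCC1)[CH3:9]`

The nitrile carbon C10 carries a methyl group and is joined by a triple bond to N6, which bears the positive formal charge. N5, bonded to N6, bears the negative formal charge and links the dipole to the vinyl carbon C7. C7 holds one hydrogen and is doubly bonded to C8, and C8 carries a cyclopentyl group and the methyl carbon C9, to which H9 is attached. The reaction as drawn is `C[C:10]#[N+:6][N-:5]/[CH:7]=[C:8](/C1CCCC1)[CH3:9]>>C/[CH:10]=[N:6]/[N:5]=[CH:7]\[C:8](C1CCCC1)=[CH2:9]`. The step drawn here, read from left to right, is a [1,6] shift of hydrogen from a methyl group, cis to the dipole on the far carbon of the vinyl group, to the nitrile carbon of an N-vinyl nitrile imine, giving an azine. This shift is one of two rival steps of this nitrile imine, and this calculation does not show it to beat the other, ring closure to a 4H-pyrazole. The H9-C9 bond breaks and the H9-C10 bond forms. Along the chain between these two carbons, C9-C8 rises to a double bond, C8-C7 drops to a single bond and C7-N5 rises to a double bond. N6-C10 is drawn as a triple bond in the reactant and as a double bond in the product. In the product, C10 bears the former H9 and its methyl group, C9 is a methylene end on C8, and neither nitrogen has a formal charge. Barriers from the reactant at its lowest located minimum, in electronic energy, in the gas phase, on geometries optimised at B3LYP-D3(BJ)/def2-SVP. This step's barrier reads 28.2 kcal/mol at B3LYP/def2-SVP and 25.7 kcal/mol at B3LYP-D3(BJ)/def2-SVP, a move by -2.5 kcal/mol. In its class the 99 steps computed alike have a median move of -2.5 kcal/mol; eight of ten moves range from -3.3 kcal/mol to -0.9 kcal/mol: this step lies inside that span. For a next step of this class computed alike, add the class's median to its barrier at B3LYP/def2-SVP and allow 1.6 kcal/mol either way for the barrier at B3LYP-D3(BJ)/def2-SVP: in eight of ten cases or more a counted step stayed within the allowance. Taken as it is, this step's barrier at B3LYP/def2-SVP misses the one at B3LYP-D3(BJ)/def2-SVP by 2.5 kcal/mol; after the median is added the sum, 25.7 kcal/mol, stands 0.0 kcal/mol away, within the allowance. This step belongs to the 99 steps counted.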